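The forecaster could see two drawn molecules, the product, the list of bonds that change, and the method to be used. It could see no geometry, no energy and no bond order. Everything it said had to come out of the drawings.

What do the drawings hold? One molecule is a chain of three nitrogen atoms with a cyanomethyl group on one end of it. The other is an alkene whose double bond has a methylene end and an end that bears a methyl group and a cyclopropyl group. To give them names, partner A is `N#CC[N:4]=[N+:2]=[N-:9]`, which bears N2, N4 and N9, and partner B is `[CH2:6]=[C:8](C)C1CC1`, which bears C6 and C8. The cyanomethyl group stands on N4, N2 is the middle nitrogen, and N9 is the free end. C6 is the methylene carbon, and C8 bears the two groups. In the product, `C[C@@:8]1(C2CC2)[CH2:6][N:4](CC#N)[N:2]=[N:9]1`, N4-C6 forms and N9-C8 forms, and these five atoms make up a ring.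

How did the forecaster read the two molecules? It reasoned that the cyano group should pull the orbitals of the nitrogen chain down in energy. It thought that methyl and cyclopropyl should push electron density into the double bond. The main flow of electrons was therefore expected to run from the alkene toward the nitrogen chain.

What did it conclude for the two new bonds? The forecaster expected one step in which the two bonds would be unequal. The forecaster argued that C6 is the open end of the alkene, so the bond to it should be the shorter one. It reasoned that positive character at C8 would be steadied by the methyl and above all by the cyclopropyl group, so that the bond to C8 could stay long.

What did it conclude for the barrier and for the place of the saddle point? The forecaster judged that two groups on one alkene carbon should make the climb harder, while the cyano group should ease it slightly. It thought that a cycloaddition giving off much energy should have its transition state on the reactant side, with both new bonds expected to be still long there.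

Now the calculation, starting with the course of the reaction: the path has a single stage. At the saddle point the reacting atoms form a ring of five atoms.

How long is the bond to the methylene carbon there? The optimised structure has N4-C6 at 2.18 Å at the transition state. On this distance, the forecast of 2.15 Å for N4-C6 is 0.03 Å shorter than the calculated value and counts as a hit.

And the bond to the carbon with the two groups? The same structure shows N9-C8 at 2.18 Å. The forecast of 2.45 Å for N9-C8 is 0.27 Å longer than the calculated value. The guess that the two new bonds would be unequal, with the bond to C6 the shorter one, does not hold.

How far have the bonds come? A word on the measure is needed: bond orders are Wiberg bond orders in the IAO basis and charges are IAO charges, at B3LYP-D3(BJ)/def2-SVP. By that measure N4-C6 has covered 33% of the way to its product bond order at the transition state, and N9-C8 has covered 33% of the way to its product bond order. Within the ring, the computed values include a bond order of 1.52 for C6-C8 and a bond order of 2.13 for N2-N9. As for where the saddle point lies along the path, the blind forecast that the transition state would be early holds: the transition state is early.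

How high is the climb? The convention comes before the number: what follows is electronic energy at PBE0-D3(BJ)/def2-TZVP on geometries from B3LYP-D3(BJ)/def2-SVP in the gas phase wherever nothing else is named, with each barrier counted from the complex of the two partners. The energy at the product side is a reaction energy in electronic energy between the minima at the two ends of the path at PBE0-D3(BJ)/def2-TZVP//B3LYP-D3(BJ)/def2-SVP in the gas phase that comes to -30.0 kcal/mol. For the climb itself the calculation gives a barrier in electronic energy above the complex of the two partners at PBE0-D3(BJ)/def2-TZVP//B3LYP-D3(BJ)/def2-SVP in the gas phase that comes to 20.1 kcal/mol. Set against that number, the blind forecast of 20.0 kcal/mol for the barrier in electronic energy above the complex of the two partners at PBE0-D3(BJ)/def2-TZVP//B3LYP-D3(BJ)/def2-SVP in the gas phase lies 0.1 kcal/mol under the calculated value and counts as a hit.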